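`CC(=O)[C:7]#[N+:8][O-:9].C[C:2]#[C:1]c1ccccn1`

Let us begin with what we can read off the board. In one partner, C7 carries an acetyl group and shares a triple bond with N8, and N8 carries O9. In the other partner, C2 bears a methyl group, C1 bears a pyridine ring through the carbon next to the ring nitrogen, and C2 and C1 share a triple bond. With labels on the board, the step reads `CC(=O)[C:7]#[N+:8][O-:9].C[C:2]#[C:1]c1ccccn1>>CC(=O)[c:7]1[n:8][o:9][c:1](-c2ccccn2)[c:2]1C`. As drawn, from left to right, this step is a 1,3-dipolar cycloaddition of a nitrile oxide to an alkyne. Two bonds form, C7-C2 and O9-C1. The product carries a five-membered ring of C7, N8, O9, C1 and C2.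

What would we look for in the structures alone? The forecaster reasoned that the acetyl group on C7 would lower the dipole's empty orbital and improve the orbital match. It argued that the stiff triple bond and the methyl group on C2 would add cost on the way to the saddle point. The forecaster reasoned that two pi bonds would be traded for two sigma bonds. It concluded that the new aromatic ring and the loss of the high-energy dipole should make the step release energy.

One convention for the board: energies are given in electronic energy at ωB97M-V/def2-TZVP//B3LYP-D3(BJ)/def2-SVP in the gas phase, unless something else is named, and a barrier is counted from the separated molecules. For the saddle point, the calculation gives a 14.4 kcal/mol barrier in electronic energy above the separated molecules at ωB97M-V/def2-TZVP//B3LYP-D3(BJ)/def2-SVP in the gas phase. The blind forecast of 13.0 kcal/mol for the barrier in electronic energy above the separated molecules at ωB97M-V/def2-TZVP//B3LYP-D3(BJ)/def2-SVP in the gas phase lies 1.4 kcal/mol under the calculated value and counts as a hit.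

Now we walk through the kinds of energy. With zero-point energy, we write down a 15.0 kcal/mol barrier in electronic energy with zero-point energy above the separated molecules at ωB97M-V/def2-TZVP//B3LYP-D3(BJ)/def2-SVP in the gas phase.

The enthalpy of activation is the difference in heat content between the saddle point and the starting molecules, with vibrational and thermal terms included. For enthalpy, the board gets a 14.6 kcal/mol barrier in enthalpy above the separated molecules at ωB97M-V/def2-TZVP//B3LYP-D3(BJ)/def2-SVP in the gas phase.

Free energy comes next, and we have a 28.2 kcal/mol barrier in free energy (harmonic, 1 atm) above the separated molecules at ωB97M-V/def2-TZVP//B3LYP-D3(BJ)/def2-SVP in the gas phase. Treating the low modes after Grimme, we arrive at a 28.8 kcal/mol barrier in free energy (low modes after Grimme, 1 atm) above the separated molecules at ωB97M-V/def2-TZVP//B3LYP-D3(BJ)/def2-SVP in the gas phase. Turning to the other standard state, we write a 26.3 kcal/mol barrier in free energy (harmonic, 1 M) above the separated molecules at ωB97M-V/def2-TZVP//B3LYP-D3(BJ)/def2-SVP in the gas phase. Both treatments at once bring us to a 26.9 kcal/mol barrier in free energy (low modes after Grimme, 1 M) above the separated molecules at ωB97M-V/def2-TZVP//B3LYP-D3(BJ)/def2-SVP in the gas phase.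

Now we hold the structures still and change the method. Keeping the structures of the saddle point and of the minima on both sides as B3LYP-D3(BJ)/def2-SVP gave them, the barrier in electronic energy above the separated molecules in the gas phase is 9.3 kcal/mol at B3LYP-D3(BJ)/def2-SVP, 14.4 kcal/mol at B3LYP/6-31G(d), 10.3 kcal/mol at PBE0-D3(BJ)/def2-SVP, 15.2 kcal/mol at ωB97X-D/6-311+G(d,p) and 14.4 kcal/mol at ωB97M-V/def2-TZVP.

Where does the step lead? The path ends with a -79.1 kcal/mol reaction energy in electronic energy between the minima at the two ends of the path at ωB97M-V/def2-TZVP//B3LYP-D3(BJ)/def2-SVP in the gas phase. We also have a -88.7 kcal/mol reaction energy in electronic energy between the separate, relaxed molecules of the two sides at ωB97M-V/def2-TZVP//B3LYP-D3(BJ)/def2-SVP in the gas phase. The blind forecast of -78.0 kcal/mol for the reaction energy in electronic energy between the separate, relaxed molecules of the two sides at ωB97M-V/def2-TZVP//B3LYP-D3(BJ)/def2-SVP in the gas phase lies 10.7 kcal/mol over the calculated value.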